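Here is the compound I want to talk through with you.

`N#[C:5][C@@H:9]1[CH2:3][CH2:1][CH2:7][N:6]([c:2]2c3nc(-c4ccco4)[nH]c3c(-c3cccc(F)c3)c[n:8]2)[CH2:4]1`

Start at the far end, at the furan. It hangs on the imidazole carbon between the imidazole nitrogens, and that imidazole is fused to a pyridine ring. The pyridine carries a meta-fluorophenyl group on the carbon beside the fusion. On its other side, C2 sits next to the ring nitrogen N8 and bonds to N6 of a piperidine ring. No bond forms or breaks: this is a piperidine ring moving out of its chair. The atoms that move are C9, C4, N6, C7, C1 and C3, with the cyano group riding on C9. A neural network potential named OrbMol v2 supplied both energies and geometries. A forecast came first, made from the drawing and the motion alone.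

The forecaster took the familiar inversion path of an ordinary chair as the baseline, climbing to a barrier and leaving a twist-boat above the chair. The forecaster judged that N6 was no ordinary amine nitrogen, since its lone pair was shared with the electron-poor pyridine ring through C2, and that this nearly flat centre made the ring easier to distort, trimming both the barrier and the twist-boat energy a little. The forecaster also reasoned that the fused imidazole and N8 pressed on the hydrogens of C4 and C7, and that a twist-boat could relieve part of this crowding. The cyano group C5 seemed slim to the forecaster, likely to add little penalty and only mild eclipsing around C9. The forecaster treated the furan and fluorophenyl groups as remote spectators. The forecaster concluded that the barrier lay a little below that of the parent ring, with the end state somewhat above the start.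

The potential mimics ωB97M-V/def2-TZVPD. Now for the path itself, starting from the ring as drawn. In the chair, C5 on C9 is equatorial. The ring starts as a chair and ends as a twist-boat. The total pucker of the ring is 0.58 Å in the chair, 0.58 Å at the top of the barrier and 0.79 Å in the twist-boat. Barriers count from the first minimum, as gas-phase electronic energy. The path from the chair carries a 9.6 kcal/mol barrier. The barrier belongs to one initial conformer. On the barrier the forecaster gave 9.5 kcal/mol, which is 0.1 kcal/mol too low. At the top of the barrier the twist about N6-C2 (zero when flat) comes to about 15°. The second minimum sits 4.1 kcal/mol above the first. That leaves 5.5 kcal/mol for the reverse step. The guess of 4.6 kcal/mol for end minus start ended up 0.5 kcal/mol too high. The step stops short of the opposite chair, which was left out.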